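`c1cncc([C:7](=[O:6])[SiH3:1])c1`

Start at C7, the carbon with all the action around it. In `c1cncc([C:7](=[O:6])[SiH3:1])c1` it has three neighbours: O6 through a double bond, Si1 through a single bond, and one carbon of the pyridine ring. Si1 is a plain silyl group: three hydrogens, no alkyl or aryl group on silicon. O6 is bonded to C7 alone and carries no hydrogen. The ring is six-membered with one nitrogen, and it has no substituent apart from the carbon chain at the reacting end. Going round from the ring carbon that bears C7, one unsubstituted ring carbon stands between it and the ring nitrogen. Nothing on either side has a formal charge. The right-hand side is `c1cncc([C:7][O:6][SiH3:1])c1`.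

The step drawn here, read from left to right, is a 1,2-shift of silicon from carbon to oxygen in an acylsilane.

Three bonds change, all of them among Si1, C7 and O6. Si1-O6 forms: these two atoms share no bond in the reactant. Si1-C7 breaks. C7-O6 drops to a single bond. As for the atom chain, C7 stands in the middle of the three reacting atoms on the left, and O6 stands in the middle on the right. New in the product: O6 bears two single bonds, to C7 and Si1, and C7 has two neighbours, O6 and the ring carbon, with no third group. Note for later: no bond to hydrogen changes, and the ring nitrogen is on no list of changing bonds.

Counted from the reactant at its lowest located minimum: electronic energies, gas phase, geometries from B3LYP-D3(BJ)/def2-SVP throughout.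

From M06-2X/def2-TZVP to ωB97M-V/def2-TZVP this step's barrier goes from 29.4 kcal/mol to 29.2 kcal/mol: by -0.2 kcal/mol.

In its class, 77 steps computed alike, the same change comes to -0.2 kcal/mol in the median and to between -0.4 kcal/mol and 0.0 kcal/mol in eight of ten: this step lies inside that span.

Between M06-2X/def2-TZVP and ωB97M-V/def2-TZVP the class's median move is small, -0.2 kcal/mol: on a next step of this class computed alike it is the allowance that counts: 0.2 kcal/mol around the barrier at M06-2X/def2-TZVP with the median added, as in eight of ten or more of these steps.

For this step the sum is 29.2 kcal/mol and the barrier at ωB97M-V/def2-TZVP 29.2 kcal/mol: 0.0 kcal/mol apart, within the allowance; without the median added the miss is 0.2 kcal/mol; this step is itself among the 77 steps counted.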